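On seeing `c1(=O)[cH:3][c:4]([O:6][CH2:1][CH:9]=[CH2:5])nc(Nc2ccc3c(ccc(o3)=O)c2)[nH]1>>[CH:9](=[CH2:1])[CH2:5][C@@H:3]1C(=O)NC(=N[C:4]1=[O:6])Nc1ccc2c(c1)ccc(=O)o2`, the forecaster thought first of what the ring around C3 and C4 would give up. In kind, the step is a Claisen shift of an allyl aryl ether. The reactant holds a six-membered ring with two nitrogen atoms and one carbonyl group, and the ether oxygen on that ring carries an allyl chain. That chain runs C1, C9, C5, with C1 bonded to O6. Between the drawn structures C5-C3 forms and C1-O6 breaks. O6-C4 becomes double, C5-C9 drops to a single bond, and C9-C1 becomes a double bond.

The forecaster reasoned that this ring had less to sacrifice at the saddle point than a benzene ring. C3 was thought to be an electron-rich position between the ring carbonyl and the oxygen-bearing carbon. Donation from the ring nitrogens and the amino group should help the carbon-oxygen cleavage. The forecaster pictured a polar transition state with an enolate-like ring fragment and an allyl cation-like fragment. The new carbonyl group of the product was thought to be strong and amide-like. That gain should lower the barrier as well. The remote coumarin unit should matter little. The forecaster concluded that the barrier would lie somewhat below that of a simple aryl allyl ether.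

Both partial bonds were expected to be long. The forecaster argued that the ring oxygen was a good leaving group, so C1-O6 should be well stretched. Bond formation to a ring carbon losing its conjugation was expected to come late, and C5-C3 should be the longer partial bond.

Behind both geometries and energies stands OrbMol v2 (a neural network potential). Values are gas-phase electronic energy, measured from the minimum on the reactant side. Between reactant and product, this step carries a -7.8 kcal/mol reaction energy between the minima at either end. For the climb to the saddle point, the computation gives a 33.0 kcal/mol barrier; the blind forecast of 31.0 kcal/mol for the barrier lies 2.0 kcal/mol under the calculated value. The path started from one starting conformer.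

The structure of the saddle point comes next, and GFN2-xTB provided the bond orders, of Wiberg's kind. Around O6 stand a bond order of 0.41 for C1-O6 at the transition state and a bond order of 1.38 for O6-C4. The allyl chain carries a bond order of 1.39 for C9-C1 and a bond order of 1.54 for C5-C9. At the ring carbon C3 the optimised structure shows a bond order of 1.30 for C4-C3 and a bond order of 0.31 for C5-C3.

The breaking bond appears with a C1-O6 distance of 1.44 Å in the path's first minimum, and the saddle point shows C1-O6 measuring 1.94 Å at the saddle. The forecast of 2.10 Å for C1-O6 is 0.16 Å longer than the calculated value. The forming bond appears in the product with a C5-C3 distance of 1.55 Å at the product end of the path, and the saddle point has a C5-C3 distance of 2.24 Å at the saddle point. The forecast of 2.35 Å for C5-C3 is 0.11 Å longer than the calculated value. The potential imitates ωB97M-V/def2-TZVPD. One shift fitted to DFT on steps of this kind lowered the energy of the saddle point by three tenths of a kcal/mol.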